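`CCOC(=O)/[CH:2]=[CH:5]/[O:4][CH2:3][C:7]#[CH:6]>>CCOC(=O)[C@H:2]([CH:6]=[C:7]=[CH2:3])[CH:5]=[O:4]`

`O=[N+]([O-])c1ccc(/[CH:2]=[CH:5]/[O:4][CH2:3][C:7]#[CH:6])cc1>>O=[N+]([O-])c1ccc([C@H:2]([CH:6]=[C:7]=[CH2:3])[CH:5]=[O:4])cc1`

Taken from left to right as drawn, the one reaction is a propargyl Claisen-type [3,3]-sigmatropic rearrangement to an allene and so is the other.

The ethoxycarbonyl member and the 4-nitrophenyl member share one chain of six labelled atoms. On the left-hand side of each reaction, C2 and C5 are joined by a double bond, C5 is bonded to the ether oxygen O4, O4 to the methylene carbon C3, and C3 to C7, which is joined to the terminal carbon C6 by a triple bond. On the right-hand side of each stands an aldehyde with an allene attached at C2: C5 is the aldehyde carbon, and C6, C7 and C3 form the allene.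

The right-hand side has one bond that the left-hand side lacks, C2-C6, and O4-C3 is gone. C5-O4 rises to a double bond, C3-C7 rises to a double bond, and C2-C5 drops to a single bond. C7-C6, a triple bond on the left-hand side, is a double bond on the right-hand side.

The one group that is changed stands directly on C2, an atom whose bonds change, on both sides of each reaction. In the ethoxycarbonyl member it is bonded to C2 through its carbonyl carbon. In the 4-nitrophenyl member it is bonded to C2 through a ring carbon, and the nitro group stands on the ring carbon opposite, further off from the labelled atoms.

Which member has the lower, that is the more negative, reaction energy is said only for differences above 1.0 kcal/mol; structures are not part of the comparison: reactants and products are those of B3LYP-D3(BJ)/def2-SVP, and so are the harmonic frequencies; one definition serves both members: right-hand side less left-hand side, taken between the reactant and the product, each at its lowest located minimum; neither the level nor the medium changes: each number is a reaction energy at B3LYP-D3(BJ)/def2-SVP in the gas phase; the conditions behind a free energy are an ideal gas at 1 atm for each molecule, and 298.15 K.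

In electronic energy the ethoxycarbonyl member shows a reaction energy of -15.9 kcal/mol, the 4-nitrophenyl member one of -18.1 kcal/mol; the two differ by 2.2 kcal/mol, with the 4-nitrophenyl member the lower.

Taken in free energy, the reaction energy is -18.2 kcal/mol in the ethoxycarbonyl member's case and -19.5 kcal/mol in the 4-nitrophenyl member's, so that the 4-nitrophenyl member lies 1.3 kcal/mol lower.

The difference, the 4-nitrophenyl member's reaction energy less the ethoxycarbonyl member's, is itself a reaction energy: that of a formal exchange, the 4-nitrophenyl member's reaction run forwards and the ethoxycarbonyl member's run backwards.

The shifts from electronic energy to free energy are -2.3 kcal/mol (the ethoxycarbonyl member) and -1.4 kcal/mol (the 4-nitrophenyl member); the difference reads -2.2 kcal/mol in electronic energy and -1.3 kcal/mol in free energy and so changes by 0.9 kcal/mol.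

For this class the count runs over 79 pairs, which draw on 54 reactions: one reaction energy shifts by 1.2 kcal/mol and a pair's difference by 0.9 kcal/mol (median sizes); in eight pairs out of ten the difference changes by 1.5 kcal/mol at most; of 69 pairs with a lower member in electronic energy, that member is still the lower in free energy in 67, the other one in none, and the call is too close in 2; this pair is part of that count.

In the case of one more pair from this class, estimate the difference in free energy by the one in electronic energy; eight times out of ten the two lie within 1.5 kcal/mol; the ranking is kept in 67 of 69 ranked pairs; the 0.9 kcal/mol of a difference compares with 1.2 kcal/mol for a reaction energy on its own: larger, though not double; whether the harmonic treatment is right in itself, these counts do not say.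

For this pair the rule is off by 0.9 kcal/mol, a miss within the 1.5 kcal/mol that covers eight pairs in ten; the ranking is the same both times: the 4-nitrophenyl member lies lower in electronic energy and in free energy.

How often such an estimate holds was counted on some computed cases of the class; for further cases it may hold less often.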